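`CS[c:9]1o[cH:7][cH:6][cH:2]1.COC(=O)OC[CH:1]=[O:5]`

Two sites can be read off the drawing at once. The methylthio group sits on C9 of the furan `CS[c:9]1[cH:2][cH:6][cH:7]o1`, an atom at which a new bond forms, and C7, on the other side of the ring oxygen, carries hydrogen. The partner is an aldehyde, whose carbon C1 and oxygen O5 are the other two atoms that take on a new bond. C1 carries a methylene, and the one change lies on that methylene: it bears a methoxycarbonyloxy group in `COC(=O)OC[CH:1]=[O:5]` and a 2-furyl group in `[O:5]=[CH:1]Cc1ccco1`. The varied group stands one atom away from C1 and is itself no reacting atom.

The drawn change for the methoxycarbonyloxy member is `CS[c:9]1o[cH:7][cH:6][cH:2]1.COC(=O)OC[CH:1]=[O:5]>>COC(=O)OC[C@H:1]1[C@@:9]2(SC)O[C@H:7]([CH:6]=[CH:2]2)[O:5]1`. The bonds C9-C1 and C7-O5 form, and a six-membered ring arises that the old ring oxygen bridges, as in `COC(=O)OC[C@@H:1]1[O:5][C@H:7]2[CH:6]=[CH:2][C@:9]1(SC)O2`. C1-O5 drops to a single bond, C9-C2 drops to a single bond, C6-C7 drops to a single bond, and C2-C6 rises to a double bond.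

The forecaster reasoned that the carbonate oxygen would pull electron density away from C1. It reasoned that this pull would make the aldehyde a better electrophile toward the furan. The forecaster judged that the 2-furyl group would leave the electrophilicity of the carbonyl largely unchanged. The forecaster expected the methoxycarbonyloxy member to have the lower barrier. It guessed how wide the gap between the two barriers would be.

Unless the sentence names something else, read every energy as electronic energy at ωB97M-V/def2-TZVP on geometries from B3LYP-D3(BJ)/def2-SVP in the gas phase and every barrier as measured from the separated molecules. The blind forecast that the methoxycarbonyloxy member would have the lower barrier holds: the barrier in electronic energy above the separated molecules at ωB97M-V/def2-TZVP//B3LYP-D3(BJ)/def2-SVP in the gas phase for the methoxycarbonyloxy member, 24.6 kcal/mol, is lower than that for the 2-furyl member, 27.0 kcal/mol. As for the width of that gap, the blind forecast of 1.5 kcal/mol for the gap by which the methoxycarbonyloxy member would lie below the other, both barriers taken in electronic energy above the separated molecules at ωB97M-V/def2-TZVP//B3LYP-D3(BJ)/def2-SVP in the gas phase, came out 0.9 kcal/mol too small, which counts as a hit.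

The next questions concern the two transition states. In each member the reacting atoms form a ring of six atoms, and the shape is exo. The varied group stands on the methylene at C1. The bonds to ask about are C9-C1, at that carbon, and C7-O5, at the carbonyl oxygen. By bond order is meant the Wiberg bond order in the IAO basis, at B3LYP-D3(BJ)/def2-SVP. For these two forming bonds, the two members are about the same in the mean share of their change in bond order that the two forming bonds have made, the share of its change in bond order that C9-C1 has made, the share of its change in bond order that C7-O5 has made and the synchronicity, all at the transition state. On the position along the path, the transition state is central in both members. At the end of the step stand the bridged products, and the reaction energy in electronic energy between the separate, relaxed molecules of the two sides at ωB97M-V/def2-TZVP//B3LYP-D3(BJ)/def2-SVP in the gas phase for the methoxycarbonyloxy member, -2.0 kcal/mol, is lower than that for the 2-furyl member, -0.7 kcal/mol.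

Back at the barriers, the barrier in electronic energy above the separated molecules at ωB97M-V/def2-TZVP//B3LYP-D3(BJ)/def2-SVP in the gas phase of the methoxycarbonyloxy member lies 2.4 kcal/mol below that of the 2-furyl member. For the level that supplied the geometries, the barrier in electronic energy above the separated molecules at B3LYP-D3(BJ)/def2-SVP in the gas phase for the 2-furyl member, 25.6 kcal/mol, is higher than that for the methoxycarbonyloxy member, 22.0 kcal/mol.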